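The forecaster's first thought would fall on which atoms the two molecules must exchange. The reaction as drawn is `C[C@H:7](c1ccoc1)[OH:4].CC(C)[CH:6]=[O:1]>>C[C:7](c1ccoc1)=[O:4].CC(C)[CH2:6][OH:1]`. The step drawn here, read from left to right, is an uncatalysed transfer of two hydrogens from an alcohol to a carbonyl group. Partner A is `C[C@@H:7]([OH:4])c1ccoc1`, which bears H7, O4, H4 and C7, and partner B is `CC(C)[CH:6]=[O:1]`, which bears O1 and C6. In the drawing H7-C7 and O4-H4 break, H7-C6 and H4-O1 form, C7-O4 rises to a double bond and C6-O1 drops to a single bond. C7 also bears a methyl group and a furan ring, and C6 bears an isopropyl group.

The forecaster pictured one cycle running through C7, O4, H4, O1, C6 and H7. With no metal or acid to organise that cycle, the barrier should stand above those of ordinary hydride shifts. The forecaster expected the furan ring to stabilise the partial positive character at C7 and to lower the barrier somewhat. The methyl group should help in the same direction. The isopropyl group on C6 should slightly disfavour the arrival of H7. The exchange would turn an aldehyde into a primary alcohol and a secondary alcohol into a conjugated ketone, and that should be close to thermoneutral or mildly downhill. The forecaster concluded that the transition state would be central. Such a midpoint would leave H4 shared between the two oxygens, still somewhat closer to O4. These lines of thought would lead to one figure for the barrier and one length for each of the two bonds to H4.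

In the calculation the path runs in one stage. How far has H4 travelled from O4 at the saddle point? The reactant holds an O4-H4 distance of 0.98 Å at the reactant end of the path, and the optimised saddle point has an O4-H4 distance of 1.14 Å at the transition state. The forecast of 1.15 Å for O4-H4 is 0.01 Å longer than the calculated value and counts as a hit. The receiving oxygen comes next. The product has an H4-O1 distance of 0.98 Å at the product end of the path, and the saddle point has an H4-O1 distance of 1.25 Å at the transition state. The forecast of 1.25 Å for H4-O1 is exactly the calculated value and counts as a hit. What of H7, the other hydrogen in motion? The saddle point holds it with an H7-C7 distance of 1.37 Å and an H7-C6 distance of 1.32 Å.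

How far have the changing bonds come? Here the bond orders are of Wiberg's kind, in the IAO basis and the charges are IAO charges, at B3LYP-D3(BJ)/def2-SVP. The bond order of H7-C7 at the transition state, 0.43, is smaller than that of O4-H4, 0.50, and the bond order of H7-C6 at the transition state, 0.48, is larger than that of H4-O1, 0.38. The two carbon-oxygen bonds carry a C7-O4 bond order of 1.24 at the transition state and a C6-O1 bond order of 1.33. Along the path H7-C7 and O4-H4 change together. H7-C7 has made 53% of its change in bond order at the transition state, and H7-C6 has made 51% of its change in bond order. O4-H4 has made 42% of its change in bond order, and H4-O1 has made 42% of its change in bond order. At the transition state, H4-O1 and O4-H4 are about equally far along, and at the transition state, H7-C7 and H7-C6 are about equally far along. On average the four forming and breaking bonds stand at 47% of their change in bond order at the transition state. The blind forecast that the transition state would be central holds: the saddle point is central.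

What happens to the charges on the aldehyde group of partner B? Its carbon has 0.28 e on C6 at the reactant end of the path, set against 0.14 e on C6 at the transition state. Its oxygen has -0.37 e on O1 at the reactant end of the path, set against -0.49 e on O1 at the transition state. Which orbital pair of the two partners stands closer? The gap from the HOMO of partner B to the LUMO of partner A at B3LYP-D3(BJ)/def2-SVP, 7.1 eV, is larger than the gap from the HOMO of partner A to the LUMO of partner B at B3LYP-D3(BJ)/def2-SVP, 5.6 eV.

The energies remain. For these, barriers are counted from the separated molecules; unless something else is named they are given in electronic energy, in the gas phase, at ωB97M-V/def2-TZVP//B3LYP-D3(BJ)/def2-SVP. Between the two sides of the equation the calculation places a reaction energy in electronic energy between the separate, relaxed molecules of the two sides at ωB97M-V/def2-TZVP//B3LYP-D3(BJ)/def2-SVP in the gas phase that comes to -5.9 kcal/mol. What does it cost to bring the two molecules into their saddle-point shapes? The electronic distortion energy of partner B at B3LYP-D3(BJ)/def2-SVP in the gas phase, 16.1 kcal/mol, is smaller than that of partner A, 41.4 kcal/mol. Against this distortion stands an electronic interaction energy of -41.0 kcal/mol between the two distorted partners at the transition state at B3LYP-D3(BJ)/def2-SVP in the gas phase. How high is the barrier? The barrier in electronic energy above the separated molecules in the gas phase, always with the saddle point and the minima on both sides as optimised at B3LYP-D3(BJ)/def2-SVP, comes to 16.4 kcal/mol at B3LYP-D3(BJ)/def2-SVP, 24.3 kcal/mol at M06-2X/6-311+G(d,p), 22.9 kcal/mol at M06-2X/6-31G(d), 20.1 kcal/mol at ωB97X-D/def2-SVP and 25.1 kcal/mol at ωB97M-V/def2-TZVP. The blind forecast of 36.0 kcal/mol for the barrier in electronic energy above the separated molecules at ωB97M-V/def2-TZVP//B3LYP-D3(BJ)/def2-SVP in the gas phase lies 10.9 kcal/mol over the calculated value.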